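`C[N+:5](=[CH2:8])[N-:2]C(=O)C(F)(F)F.Br[C:7]#[CH:3]>>C[N:5]1[CH2:8][C:7](Br)=[CH:3][N:2]1C(=O)C(F)(F)F`

`COC(=O)[N-:2][N+:5](C)=[CH2:8].Br[C:7]#[CH:3]>>COC(=O)[N:2]1[N:5](C)[CH2:8][C:7](Br)=[CH:3]1`

Taken from left to right as drawn, each of the two reactions is a 1,3-dipolar cycloaddition of an azomethine imine to an alkyne.

The left-hand side of the trifluoromethyl member and of the methoxy member holds the same alkyne, with bromine on C7 and hydrogen on C3, beside an azomethine imine. In that azomethine imine, N5 carries a methyl group and the formal positive charge and is double-bonded to the methylene carbon C8, while N2, bonded to N5, carries the formal negative charge and an acyl group. The right-hand side of each reaction is one molecule, a five-membered ring with no formal charges. Read around the ring, its atoms are N2, N5, C8, C7 and C3. C8-C7 and N2-C3 form as two new bonds. Of the bonds on the left-hand side, none breaks outright: C8-N5 drops to a single bond, and C7-C3 drops from a triple to a double bond. The two members differ in one group, which stands on the carbonyl carbon of the acyl group: trifluoromethyl in the trifluoromethyl member, methoxy in the methoxy member. The carbonyl carbon is bonded to N2, and the changed group stands one atom further off, on the left-hand side and on the right-hand side alike.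

Only the kind of energy changes; level and medium stay B3LYP-D3(BJ)/def2-SVP and the gas phase; either member's reaction energy is a difference between the separate, relaxed molecules of the two sides: right-hand side less left-hand side; which member has the lower, that is the more negative, reaction energy is said only for differences above 1.0 kcal/mol; neither kind of energy has structures of its own: structures and harmonic frequencies are those of B3LYP-D3(BJ)/def2-SVP; zero-point correction means adding, for each molecule, the energy that its harmonic vibrations keep at absolute zero.

In electronic energy the reaction energy of the trifluoromethyl member is -66.2 kcal/mol and that of the methoxy member -73.4 kcal/mol; the methoxy member's reaction energy is the lower of the two, by 7.2 kcal/mol.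

The trifluoromethyl member has a reaction energy of -62.0 kcal/mol in the zero-point-corrected energy, the methoxy member one of -69.3 kcal/mol, so that the methoxy member lies 7.3 kcal/mol lower.

The methoxy member's reaction energy less the trifluoromethyl member's equals the energy of an exchange on paper, in which the methoxy member's reaction runs forwards and the trifluoromethyl member's backwards.

On going from electronic energy to the zero-point-corrected energy the reaction energy of the trifluoromethyl member shifts by +4.2 kcal/mol, the one of the methoxy member by +4.1 kcal/mol; the difference reads -7.2 kcal/mol in electronic energy and -7.3 kcal/mol in the zero-point-corrected energy and so changes by 0.1 kcal/mol.

Within the class (263 counted pairs from 257 reactions), a reaction energy shifts by 4.4 kcal/mol in the median, a difference by 0.1 kcal/mol (sizes only); eight in ten differences change by 0.3 kcal/mol at most; a lower member can be named in electronic energy in 197 pairs: in the zero-point-corrected energy the same member is lower in 194, the other in none, and the call is too close in 3; the pairs counted for the class include this pair.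

If a pair is a new one of this class, carry the difference in electronic energy over unchanged; eight times out of ten the difference in the zero-point-corrected energy lies within 0.3 kcal/mol of that; in 194 of the 197 ranked pairs the lower member stays the same; single reaction energies are shifted at least twice as much, 4.4 kcal/mol against 0.1 kcal/mol in the median; the accuracy of the harmonic treatment is not what these counts test.

The rule, applied to this pair, misses by 0.1 kcal/mol, within the 0.3 kcal/mol allowed; and the methoxy member keeps the lower reaction energy from electronic energy to the zero-point-corrected energy.

How often such an estimate holds was counted on some computed cases of the class; for further cases it may hold less often.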